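The ring in which the bonds change has six atoms, and it can be traced on the reaction as drawn, `FC(F)(F)/[CH:3]=[CH:2]/[CH:7]=[CH2:6].O=C1OCC[C:1]1=[CH2:8]>>O=C1OCC[C@:1]12[C@@H:3](C(F)(F)F)[CH:2]=[CH:7][CH2:6][CH2:8]2`: C6, C7, C2 and C3 come from the diene, C8 and C1 from the partner `[CH2:8]=[C:1]1CCOC1=O`. In that partner C1 belongs to a five-membered ring and bears C8 as a methylene end. Two bonds form, C6-C8 and C3-C1, so a new six-membered ring closes and C1 ends up in both rings. C7-C2 rises to a double bond, while C2-C3, C6-C7 and C8-C1 each drop to a single bond.

The two members differ in one group, on C3. The trifluoromethyl member carries a trifluoromethyl group there; the methyl member, `C/[CH:3]=[CH:2]/[CH:7]=[CH2:6].O=C1OCC[C:1]1=[CH2:8]>>C[C@H:3]1[CH:2]=[CH:7][CH2:6][CH2:8][C@@:1]12CCOC2=O`, carries a methyl group, and its diene is `[CH2:6]=[CH:7]/[CH:2]=[CH:3]/C`. C3 gains a bond, C3-C1, so the change sits directly on a reacting atom, and neither next to one nor further off. What does this exchange do to the barrier?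

For the barrier, here the level is ωB97M-V/def2-TZVP//B3LYP-D3(BJ)/def2-SVP in the gas phase, energies are told in electronic energy and a barrier is measured from the separated molecules, save where something else is named. In the calculation, from the methyl member to the trifluoromethyl member the barrier in electronic energy above the separated molecules at ωB97M-V/def2-TZVP//B3LYP-D3(BJ)/def2-SVP in the gas phase goes up by 2.0 kcal/mol, from 16.9 kcal/mol to 18.9 kcal/mol.

Now the transition states, each looked at in turn. The bond orders are of Wiberg's kind, in the IAO basis and the charges are IAO charges, at B3LYP-D3(BJ)/def2-SVP. The group stands on C3. The bond to ask about next is C3-C1, which joins that atom to C1; its companion is C6-C8, at the opposite end of the diene. Which of the two new bonds has come further in each member? At the transition state of the trifluoromethyl member, C6-C8 is further along than C3-C1, and at the transition state of the methyl member, C6-C8 is further along than C3-C1. Where on the path do the two saddle points lie? The transition state is early in both members. How evenly do the two bonds change? As computed, the synchronicity at the transition state of the methyl member, 0.64, is smaller than that at the transition state of the trifluoromethyl member, 0.72.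

What charge sits on C3, the atom that holds the group? The charge on C3 at the transition state of the methyl member, -0.09 e, is more positive than that at the transition state of the trifluoromethyl member, -0.20 e. At the other end of the diene, the optimised structures carry C6 with a charge of -0.23 e at the transition state of the trifluoromethyl member, beside C6 with a charge of -0.25 e at the transition state of the methyl member. For the remaining quantities, the two members are about the same in the mean share of their change in bond order that the two forming bonds have made, the charge on C8 and the charge on C1, all at the transition state.

Where does the step end? The reaction energy in electronic energy between the separate, relaxed molecules of the two sides at ωB97M-V/def2-TZVP//B3LYP-D3(BJ)/def2-SVP in the gas phase for the trifluoromethyl member, -47.6 kcal/mol, is lower than that for the methyl member, -46.1 kcal/mol.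

What do the two members show at the geometry's own level? The barrier in electronic energy above the separated molecules at B3LYP-D3(BJ)/def2-SVP in the gas phase for the trifluoromethyl member, 10.5 kcal/mol, is higher than that for the methyl member, 9.4 kcal/mol.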